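Two bonds are at stake in `C[S:5]C.CC(C)[CH2:4][F:2]>>CC(C)[CH2:4][S+:5](C)C.[F-:2]`: S5-C4 forms and C4-F2 breaks. The step drawn here, read from left to right, is a bimolecular alkylation of a sulfide by an alkyl halide to a sulfonium salt.

Read the two partners with me, one at a time. On the left you have `C[S:5]C`, where S5 carries two methyl groups and nothing else, and beside it you have `CC(C)[CH2:4][F:2]`. In that molecule C4 is a methylene carbon: it holds two hydrogens and F2, and its fourth bond runs to a carbon with two methyl groups on it. That branched end of the chain has no bond on the list of changes: you find it drawn the same way on both sides of the arrow. No formal charge appears anywhere on the left.

Now cross the arrow. On the right you find `CC(C)[CH2:4][S+:5](C)C`, and there S5 holds three carbons, namely its two methyl carbons and C4, and it bears a formal positive charge. Read the two methyl groups on S5 as you read the branched end: their bonds are drawn on both sides. Next to that cation stands `[F-:2]`, where F2 is alone and bears a formal negative charge. Count the charges, and you see that plus and minus balance to zero, as the neutral left side does. Notice also that C4 is the one atom shared by both changing bonds, so that is the atom to watch.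

You need two conventions for the walk along the path. Unless something else is named, an energy here is an electronic energy at B3LYP-D3(BJ)/ma-def2-SVP (with p functions on hydrogen) in a conductor-like polarizable continuum model of acetonitrile, and a barrier is counted from the complex of the two partners; the geometries were optimised in that medium too. Bond orders are Wiberg bond orders in the IAO basis and charges are IAO charges. The path has a single stage.

Put your finger on C4 and look at its two contacts, S5 and F2: at 4% of the stretch of the path in which the bonds change the electronic energy at B3LYP-D3(BJ)/ma-def2-SVP (with p functions on hydrogen) in a conductor-like polarizable continuum model of acetonitrile is 11.2 kcal/mol above the complex of the two partners, with S5-C4 at 2.77 Å (bond order 0.06), C4-F2 at 1.51 Å (0.76).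

Where does the transition state lie? The transition state comes at 55% of the stretch of the path in which the bonds change.

And how far have the two changing bonds moved by then? The two forming and breaking bonds have made 60% of their change in bond order at the transition state, on average: by that measure (under 40% early, over 60% late) it is central; where it lies on the way, in per cent of the stretch, is another measure.

How high is the transition state? In the calculation the climb comes out as a barrier of 31.3 kcal/mol in electronic energy above the complex of the two partners at B3LYP-D3(BJ)/ma-def2-SVP (with p functions on hydrogen) in a conductor-like polarizable continuum model of acetonitrile. Beside that figure stands a barrier of 37.7 kcal/mol in electronic energy above the complex of the two partners at ωB97M-V/def2-TZVP//B3LYP-D3(BJ)/ma-def2-SVP (with p functions on hydrogen) in a conductor-like polarizable continuum model of acetonitrile.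

Now turn to S5-C4 and C4-F2 once more: at 99% of the stretch of the path in which the bonds change the electronic energy at B3LYP-D3(BJ)/ma-def2-SVP (with p functions on hydrogen) in a conductor-like polarizable continuum model of acetonitrile is 21.4 kcal/mol above the complex of the two partners, with S5-C4 at 1.94 Å (bond order 0.89), C4-F2 at 2.47 Å (0.05). At 99% of that stretch the path is not yet at its end: the energy there lies 12.8 kcal/mol above the minimum at the product end of the path. The calculation gives a reaction energy of 8.6 kcal/mol in electronic energy between the minima at the two ends of the path at B3LYP-D3(BJ)/ma-def2-SVP (with p functions on hydrogen) in a conductor-like polarizable continuum model of acetonitrile.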